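`C/[N+:7]([O-:3])=[CH:2]/c1cccs1.NC(=O)[CH:1]=[CH2:6]`

I have to make two bonds, C2-C1 and O3-C6. Here is the step as drawn: `C/[N+:7]([O-:3])=[CH:2]/c1cccs1.NC(=O)[CH:1]=[CH2:6]>>C[N:7]1[O:3][CH2:6][C@H:1](C(N)=O)[C@@H:2]1c1cccs1`. No bond is drawn as breaking. C2-N7 drops to a single bond. C1-C6 drops to a single bond. N7-O3 is drawn single on both sides.

I take stock of the atoms. On one side I have a chain of three atoms: C2, N7 and O3. N7 carries the formal positive charge and a methyl group. O3 carries the formal negative charge. C2 carries a hydrogen and the thiophene ring. On the other side I have two alkene carbons. C1 carries the carbamoyl group. C6 is the methylene end. O3 goes to C6. C2 goes to C1. No hydrogen moves and no atom leaves. The thiophene ring, the methyl group and the carbamoyl group are drawn alike on both sides. The chain of three and the pair of two close into a ring of five atoms: N7, O3, C6, C1 and C2. The formal charges are gone in the drawn product. C1 and C2 are stereocentres there. Now I can name the step.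

The step drawn here, read from left to right, is a 1,3-dipolar cycloaddition of a nitrone to an alkene.

I fix the shape: the path I follow is exo, with the carbamoyl C=O s-trans to the reacting C1-C6 double bond. Now I walk that path, and I want my terms straight. The setting, unless another is named: electronic energy, B3LYP-D3(BJ)/def2-SVP, the gas phase, with a barrier measured from the complex of the two partners. By bond order is meant the Wiberg bond order in the IAO basis.

The two gaps are what I track. I look at the gap between C2 and C1, and the gap between O3 and C6. 51% into the stretch of the path in which the bonds change, the electronic energy at B3LYP-D3(BJ)/def2-SVP in the gas phase stands at 18.0 kcal/mol above the complex of the two partners; C2-C1 is 2.26 Å long (bond order 0.31), O3-C6 is 1.99 Å long (0.41).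

How high is the transition state? The calculation gives a barrier of 18.4 kcal/mol in electronic energy above the complex of the two partners at B3LYP-D3(BJ)/def2-SVP in the gas phase. Beside it stands a barrier of 20.3 kcal/mol in electronic energy above the complex of the two partners at ωB97M-V/def2-TZVP//B3LYP-D3(BJ)/def2-SVP in the gas phase.

Where does the transition state lie? Judged by how far the bond changes have come at the transition state, 45% on average (under 40% early, over 60% late), the transition state is central; the per cent of the stretch says where it lies on the way, which is another measure. 56% of the stretch of the path in which the bonds change lies before the transition state. I commit to that and go on. The path runs in one stage.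

I return to C2-C1 and O3-C6. 99% into the stretch of the path in which the bonds change, the electronic energy at B3LYP-D3(BJ)/def2-SVP in the gas phase stands at 4.5 kcal/mol below the complex of the two partners; C2-C1 is 1.69 Å long (bond order 0.86), O3-C6 is 1.50 Å long (0.90). The point at 99% of that stretch is not the path's end: its energy stands 4.6 kcal/mol above the minimum at the product end of the path. For the whole step I get a reaction energy that comes to -9.1 kcal/mol in electronic energy between the minima at the two ends of the path at B3LYP-D3(BJ)/def2-SVP in the gas phase.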